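`CC[N-:4]/[N+:8](C)=[N:6]/C.N#CC[C:3]#[CH:9]`

Five atoms make up the ring in which the bonds change: the three nitrogens N4, N8 and N6 of `CC[N-:4]/[N+:8](C)=[N:6]/C` and the two alkyne carbons C3 and C9 of `N#CC[C:3]#[CH:9]`. In the nitrogen chain, N4 bears the ethyl group and the formal negative charge, N8 bears a methyl group and the formal positive charge, and N6 bears another methyl group and is joined to N8 by a double bond as drawn. On the other partner, C3 carries the cyanomethyl group, C9 carries a hydrogen atom, and a triple bond joins the two. Each end of the chain can meet either end of the triple bond, and two pairings close the ring. Path 2 is drawn as `CC[N-:4]/[N+:8](C)=[N:6]/C.N#CC[C:3]#[CH:9]>>CC[N:4]1[N:8](C)[N:6](C)[C:3](CC#N)=[CH:9]1`: N6-C3 and N4-C9 form, and the product `CC[N:4]1[CH:9]=[C:3](CC#N)[N:6](C)[N:8]1C` has the cyanomethyl group on the ring carbon bonded to N6, the nitrogen with the methyl group. Path 1 is drawn as `CC[N-:4]/[N+:8](C)=[N:6]/C.N#CC[C:3]#[CH:9]>>CC[N:4]1[N:8](C)[N:6](C)[CH:9]=[C:3]1CC#N`: N6-C9 and N4-C3 form, and the product `CC[N:4]1[C:3](CC#N)=[CH:9][N:6](C)[N:8]1C` has that group on the ring carbon bonded to N4, the nitrogen with the ethyl group. On either path N6-N8 drops to a single bond, and C3-C9 ends as a double bond in the ring. C3 keeps its cyanomethyl group and C9 keeps its hydrogen, and the cyano group stays as drawn. In each product all three nitrogens stand in the ring, each with one substituent, and no formal charge remains. The two products are isomers, and they differ only in the placement of the cyanomethyl group relative to the ethyl group.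

Each new bond is followed through its order, and by bond order is meant the Wiberg bond order in the IAO basis, at B3LYP-D3(BJ)/def2-SVP. How far have the new bonds come at each transition state? What barrier does each path show? And how do the two transition states differ? Path 2 pairs N6 with C3 and N4 with C9. In the calculation, N6-C3 has made 30% of its change in bond order at the transition state of path 2, and N4-C9 has made 36% of its change in bond order. Path 1 pairs N6 with C9 and N4 with C3. The optimised structure of this saddle point shows the following balance: N6-C9 has made 33% of its change in bond order at the transition state of path 1, and N4-C3 has made 33% of its change in bond order.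

The energies of these two structures come next, and energies are given in electronic energy at ωB97M-V/def2-TZVP//B3LYP-D3(BJ)/def2-SVP in the gas phase and a barrier is counted from the separated molecules, unless something else is named. For the two pairings, the barrier in electronic energy above the separated molecules at ωB97M-V/def2-TZVP//B3LYP-D3(BJ)/def2-SVP in the gas phase on path 2, 15.8 kcal/mol, and that on path 1, 15.2 kcal/mol, are about the same. Set side by side, the barrier in electronic energy above the separated molecules at ωB97M-V/def2-TZVP//B3LYP-D3(BJ)/def2-SVP in the gas phase of path 1 and that of path 2 lie 0.6 kcal/mol apart, which counts as about the same. As a verdict between the two, path 1 and path 2 lie too close to name a winner. The ends of the two paths have their energies as well: the reaction energy in electronic energy between the separate, relaxed molecules of the two sides at ωB97M-V/def2-TZVP//B3LYP-D3(BJ)/def2-SVP in the gas phase on path 2, -56.6 kcal/mol, and that on path 1, -56.6 kcal/mol, are about the same.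

What, then, sets the two transition states apart? One question concerns the pair of new bonds as a whole: the mean share of their change in bond order that the two forming bonds have made at the transition state of path 2, 33%, and that at the transition state of path 1, 33%, are about the same. Another concerns the balance within each pair, and its measure is the synchronicity: the synchronicity at the transition state of path 2, 0.92, is smaller than that at the transition state of path 1, 0.99. For the pair of path 1 in particular, at the transition state of path 1, N6-C9 and N4-C3 are about equally far along. Where on the way from the separated molecules to the ring do the two saddle points stand? The transition state is early in both paths. How far do the barriers hang on the method? The method used for the geometries offers a second view: the barrier in electronic energy above the separated molecules at B3LYP-D3(BJ)/def2-SVP in the gas phase on path 2, 11.2 kcal/mol, and that on path 1, 10.7 kcal/mol, are about the same.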